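The forecaster could see the two drawn structures, the bonds that change, and the kind of calculation that was asked for. It could see no energy, no distance and no geometry of the saddle point.

The reactant is `C=[C:9]1[N:1](C)[C:2]1(C)[O:8]O`. It holds a ring of three atoms, N1, C2 and C9. C9 carries a methylene group outside the ring, N1 carries a methyl group, and C2 carries a methyl group and the hydroperoxy group through O8. The product is `C=[C:9]([O:8]O)/[C:2](C)=[N:1]/C`, an open chain. Set side by side, the two drawings show what must change: C9-N1 breaks, C2-O8 breaks, C9-O8 forms, and C2-N1 rises to a double bond. The hydroperoxy group stands on C2 in the reactant and on C9 in the product, and the four reacting atoms make a ring of four at the saddle point.

From these drawings the forecaster reasoned that opening the small ring would push the step forward. It reasoned that the nitrogen lone pair would feed into the growing double bond to C2 as the oxygen loosens from that carbon. The forecaster thought that the peroxide oxygen would leave readily, and that the methyl group on C2 should steady the positive character building there. It reasoned that this polarisation should keep the barrier below that of a purely homolytic process. Against this the forecaster argued that three bonds would have to reorganise in one transition state, and that the bridging of the oxygen between the two carbons should carry a cost of its own. Weighing both sides, it expected a barrier that a warm reaction mixture could supply.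

On geometry, the forecaster pictured the ring bond from C9 to nitrogen as stretched but still partly bonded, and it expected the new bond from C9 to oxygen to be still long. It reasoned that breaking and making would both be about equally advanced, so it expected a central transition state.

Now the calculation, geometry first. At the saddle point it gives C9-N1 at 1.83 Å and C2-O8 at 2.15 Å and C9-O8 at 2.14 Å at the transition state. On the two bonds to oxygen: C2-O8 at the transition state, 2.15 Å, and C9-O8, 2.14 Å, are about the same.

For the bonding, the charges are IAO charges and the bond orders are of Wiberg's kind, in the IAO basis, at B3LYP-D3(BJ)/def2-SVP on the data set's geometries. The ring bond keeps a bond order of 0.51 for C9-N1 at the transition state, and the bond that turns into the imine shows a bond order of 1.51 for C2-N1. The oxygen is tied to its two carbons by a bond order of 0.21 for C2-O8 and a bond order of 0.25 for C9-O8. On how far each has come: C2-O8 has made 80% of its change in bond order, and C9-O8 has made 23% of its change in bond order. For the ring bond, C9-N1 has made 54% of its change in bond order. By this measure breaking runs ahead of making, whereas the forecaster had expected them to be about equally advanced. Over the set, on average the three forming and breaking bonds stand at 52% of their change in bond order. The calculation puts a charge of -0.40 e on O8, beside a charge of 0.25 e on C9 and a charge of 0.23 e on C2.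

Next the energies, with one convention: unless something else is named, an energy here is an electronic energy at B3LYP-D3/TZVP in the gas phase, and a barrier is counted from the reactant as the data set optimised it on its own. The RGD1 data set gives the energies, at B3LYP-D3/TZVP; ours, on the set's geometries, are the bond orders and charges, at B3LYP-D3(BJ)/def2-SVP; the set assigned the saddle point to this reaction with a trained classifier, and it reports no path followed from it at a DFT level. The data set lists this step in the opposite direction: the side told here as the reactant is the one that it lists as the product, and the barrier told here is counted from the data set's own energies of the saddle point and of that side.

For the climb the calculation gives a barrier of 68.6 kcal/mol in electronic energy at B3LYP-D3/TZVP in the gas phase (above the reactant as the data set optimised it on its own). Between the two sides it gives a reaction energy of -25.1 kcal/mol in electronic energy at B3LYP-D3/TZVP in the gas phase (between the molecules of the two sides, each as the data set optimised it on its own). The way back has a 93.7 kcal/mol reverse barrier in electronic energy at B3LYP-D3/TZVP in the gas phase (above the product as the data set optimised it on its own).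

That leaves the verdicts, item by item. On the breaking ring bond: the blind forecast of 1.90 Å for C9-N1 at the transition state is 0.07 Å longer than the calculated value and counts as a hit. On the forming bond to oxygen: the forecast of 2.10 Å for C9-O8 is 0.04 Å shorter than the calculated value and counts as a hit. On the place of the saddle point: the blind forecast that the transition state would be central holds: the transition state is central. On the barrier: the blind forecast of 27.0 kcal/mol for the barrier in electronic energy at B3LYP-D3/TZVP in the gas phase (above the reactant as the data set optimised it on its own) lies 41.6 kcal/mol under the calculated value.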